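`[C@@H](c1c(OC[CH:6]=[CH2:9])[c:4]cc(c1)OC)(N1CC[C@@H](NC(OC(C)(C)C)=O)C1)c1ccncc1`

What does it cost to join C4 to C6 in this reaction: `[C@@H](c1c(OC[CH:6]=[CH2:9])[c:4]cc(c1)OC)(N1CC[C@@H](NC(OC(C)(C)C)=O)C1)c1ccncc1>>[C@H:6]1([CH2:9])COc2c(cc(c[c:4]12)OC)[C@H](N1CC[C@H](C1)NC(=O)OC(C)(C)C)c1ccncc1`? In kind, the step is a five-membered ring closure by an aryl radical on an allyl group.

A sceptic reads the drawing before asking for any number. C4 is a benzene ring carbon with an open valence. One neighbour of C4 is the ring carbon that bears the ether oxygen, and the other is a ring carbon with hydrogen. The methoxy group stands two ring bonds from C4. The oxygen carries a methylene group, and that methylene carries C6, which is double-bonded to the terminal carbon C9. One bond forms, C6-C4, and none breaks as drawn. C9-C6 turns into a single bond. In the product C9 carries the open valence, outside the new ring. That five-membered ring holds two benzene carbons, the oxygen, the methylene and one former alkene carbon.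

What has to be known now? How far apart are C6 and C4 in the transition state? The saddle point has C6-C4 of length 2.32 Å in the transition state, against a C6-C4 distance of 1.52 Å in the path's last minimum. And what has happened to the double bond there? The calculation yields C9-C6 measuring 1.32 Å at the start of the path and a C9-C6 distance of 1.34 Å at the transition state. The third value for this bond is a C9-C6 distance of 1.48 Å in the path's last minimum.

Only the energy remains to be asked for: the measure is gas-phase free energy (low modes treated after Grimme, at 298 K and 1 atm), from the starting minimum. Both geometries and energies were taken from the neural network potential OrbMol v2. How high is the climb? The step comes out with a barrier that comes to 2.8 kcal/mol. And where does it finish? The balance of the step is a -33.7 kcal/mol reaction energy between the two end minima. A single starting conformer stands behind the barrier. The potential approximates ωB97M-V/def2-TZVPD.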